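The groups on the reacting atoms can be read off the drawing: `COC(=O)[CH:2]=[N+:3]=[N-:8].CC(C)(C)C[C:1]#[CH:5]>>COC(=O)[C@H:2]1[N:3]=[N:8][CH:5]=[C:1]1CC(C)(C)C`. C2 of the diazo compound carries the ester group and one hydrogen, and it is bonded to N3, which is bonded to the terminal N8. In the alkyne, C5 bears a hydrogen, while C1 bears a methylene group that carries a tert-butyl group.

As drawn, from left to right, this step is a 1,3-dipolar cycloaddition of a diazo compound to an alkyne.

C2-C1 and N8-C5 are the two new bonds. C2-N3 drops to a single bond, and C1-C5 drops from a triple to a double bond. The product holds a ring of five atoms, with the ester group on C2 and the methylene group on C1.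

How high is the saddle point on the way to that ring? To put a number on it, here the level is ωB97M-V/def2-TZVP//B3LYP-D3(BJ)/def2-SVP in the gas phase, energies are told in electronic energy and a barrier is measured from the separated molecules, save where something else is named. The calculation finds a barrier of 19.8 kcal/mol at ωB97M-V/def2-TZVP//B3LYP-D3(BJ)/def2-SVP in the gas phase, in electronic energy, above the separated molecules.

Does that number stay put once the molecules are allowed to vibrate? Zero-point energy is the vibrational energy that every molecule retains even at absolute zero. Including it, the step has a barrier of 20.9 kcal/mol at ωB97M-V/def2-TZVP//B3LYP-D3(BJ)/def2-SVP in the gas phase, in electronic energy with zero-point energy, above the separated molecules.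

What happens in enthalpy? Here the step has a barrier of 20.5 kcal/mol at ωB97M-V/def2-TZVP//B3LYP-D3(BJ)/def2-SVP in the gas phase, in enthalpy, above the separated molecules. Going from electronic energy to enthalpy at B3LYP-D3(BJ)/def2-SVP in the gas phase moves the barrier, counted from the separated molecules, by 0.7 kcal/mol: the two values count as about the same.

And in free energy? The step now has a barrier of 34.0 kcal/mol at ωB97M-V/def2-TZVP//B3LYP-D3(BJ)/def2-SVP in the gas phase, in free energy (harmonic, 1 atm), above the separated molecules. Going from electronic energy to free energy (harmonic, 1 atm) at B3LYP-D3(BJ)/def2-SVP in the gas phase raises the barrier, counted from the separated molecules, by 14.2 kcal/mol.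

How much depends on the treatment of the low modes? With that treatment, the step comes out with a barrier of 34.9 kcal/mol at ωB97M-V/def2-TZVP//B3LYP-D3(BJ)/def2-SVP in the gas phase, in free energy (low modes after Grimme, 1 atm), above the separated molecules.

What does the standard state do? The harmonic treatment at the other standard state yields a barrier of 32.1 kcal/mol at ωB97M-V/def2-TZVP//B3LYP-D3(BJ)/def2-SVP in the gas phase, in free energy (harmonic, 1 M), above the separated molecules. The low-mode treatment at that standard state yields a barrier of 33.0 kcal/mol at ωB97M-V/def2-TZVP//B3LYP-D3(BJ)/def2-SVP in the gas phase, in free energy (low modes after Grimme, 1 M), above the separated molecules.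

From where should the count start? The two partners also form a complex, and this minimum at the reactant end of the path offers a second zero. Counted from there, the step has a barrier of 25.5 kcal/mol at ωB97M-V/def2-TZVP//B3LYP-D3(BJ)/def2-SVP in the gas phase, in electronic energy, above the complex of the two partners. The free-energy count from that complex stands at a barrier of 28.6 kcal/mol at ωB97M-V/def2-TZVP//B3LYP-D3(BJ)/def2-SVP in the gas phase, in free energy (harmonic, 1 atm), above the complex of the two partners. Counted from the complex of the two partners the barrier in electronic energy at B3LYP-D3(BJ)/def2-SVP in the gas phase is 7.8 kcal/mol higher than counted from the separated molecules. Keep basis-set superposition in mind: with a double-zeta basis, partners that sit close use each other's basis functions, so the complex and the saddle point both come out a few kcal/mol too low relative to the separated molecules.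

Where does the step lead?

The path has a -37.7 kcal/mol reaction energy at B3LYP-D3(BJ)/def2-SVP in the gas phase, in electronic energy, between the minima at the two ends of the path.

It also has a -41.3 kcal/mol reaction energy at ωB97M-V/def2-TZVP//B3LYP-D3(BJ)/def2-SVP in the gas phase, in electronic energy, between the minima at the two ends of the path.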